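`CCC(=O)[C:7]1=[CH:8][CH:5]=[CH:9][C@:6]1(C)[CH:1]=O`

I start at C6. It holds a methyl group and the formyl carbon C1. Its ring neighbours are C7, which bears the propanoyl group, and C9, which carries only hydrogen. I count the ring: five carbons, C5 to C9. Now I write the step as drawn: `CCC(=O)[C:7]1=[CH:8][CH:5]=[CH:9][C@:6]1(C)[CH:1]=O>>CCC(=O)[C:7]1=[C:6](C)[C@@H:9]([CH:1]=O)[CH:5]=[CH:8]1`. On the right, C9 holds hydrogen and the formyl carbon, and C6 keeps its methyl group. I commit to the bonds. C1-C6 breaks and C1-C9 forms. C6-C7 rises to a double bond, and so does C5-C8. C9-C5 drops to a single bond, and so does C8-C7.

As drawn, from left to right, this step is a [1,5]-sigmatropic shift of an acyl group around a cyclopentadiene ring.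

What should happen? The forecaster reasoned that no intermediate was possible. It pictured C1 passing over the C6-C9 bond while bound to both ring atoms at once. One stage would therefore be expected. The forecaster reasoned that the carbonyl pi system of C1 would mix with the ring pi system at that bridged point. It guessed the height of the barrier from that mixing. The forecaster expected a central transition state, since C1 would stay bound to the ring and the step should be roughly thermoneutral. The forecaster assumed that C1-C6 and C1-C9 would change together.

Now I walk the path. Energies are given in electronic energy at B3LYP-D3(BJ)/def2-SVP in the gas phase, unless something else is named, and a barrier is counted from the minimum at the reactant end of the path. The bond orders are of Wiberg's kind, in the IAO basis. I keep my eye on C1 and its two ring partners, C6 and C9. 2% into the stretch of the path in which the bonds change, the electronic energy at B3LYP-D3(BJ)/def2-SVP in the gas phase stands at 3.4 kcal/mol above the minimum at the reactant end of the path; C1-C9 is 2.26 Å long (bond order 0.08), C1-C6 is 1.58 Å long (0.85).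

How many stages does the path have? The blind forecast that the path would run in one stage holds: the path has a single stage.

Where does the transition state lie? The transition state lies at 45% of the stretch of the path in which the bonds change.

How far have C1-C9 and C1-C6 moved at the transition state? The blind forecast that the transition state would be central holds: the two forming and breaking bonds have made 51% of their change in bond order at the transition state, on average: by that measure (under 40% early, over 60% late) it is central; where it lies on the way, in per cent of the stretch, is another measure.

Do C1-C9 and C1-C6 change together? C1-C9 is half changed at 46% of the stretch of the path in which the bonds change, and C1-C6 is half changed at 42% of that stretch. The blind forecast that the two bonds would change together along the path is left without a verdict here.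

How high is the climb? For that, the calculation gives a 15.3 kcal/mol barrier in electronic energy above the minimum at the reactant end of the path at ωB97M-V/def2-TZVP//B3LYP-D3(BJ)/def2-SVP in the gas phase. The path's own figure is a 14.7 kcal/mol barrier in electronic energy above the minimum at the reactant end of the path at B3LYP-D3(BJ)/def2-SVP in the gas phase. The blind forecast of 24.0 kcal/mol for the barrier in electronic energy above the minimum at the reactant end of the path at B3LYP-D3(BJ)/def2-SVP in the gas phase came out 9.3 kcal/mol too high.

Over the saddle, I return to C1, C9 and C6. 76% into the stretch of the path in which the bonds change, the electronic energy at B3LYP-D3(BJ)/def2-SVP in the gas phase stands at 6.2 kcal/mol above the minimum at the reactant end of the path; C1-C9 is 1.59 Å long (bond order 0.84), C1-C6 is 2.21 Å long (0.10).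

The point at 76% of that stretch is not the path's end: its energy stands 5.0 kcal/mol above the minimum at the product end of the path. The step has a 1.2 kcal/mol reaction energy in electronic energy between the minima at the two ends of the path at B3LYP-D3(BJ)/def2-SVP in the gas phase.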